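`O=[C:8]=[CH:5]Br.FC(F)(F)C=[C:6]=[O:7]`

One ketene carries a bromine atom and a hydrogen on its end carbon, C5, and C5 is double-bonded to the carbonyl carbon C8. The other ketene has its central carbon C6 double-bonded to the oxygen O7, and the carbon next to C6 bears a hydrogen and a trifluoromethyl group. The step as drawn is `O=[C:8]=[CH:5]Br.FC(F)(F)C=[C:6]=[O:7]>>O=[C:8]1[C@H:5](Br)/[C:6](=C/C(F)(F)F)[O:7]1`.

The step drawn here, read from left to right, is a [2+2] cycloaddition of two ketenes to a 4-alkylidene beta-lactone (the diketene type).

Reading across the arrow, C5-C6 forms and C8-O7 forms. C5-C8 drops to a single bond, and C6-O7 drops to a single bond. The drawn product has a four-membered ring. Its ring holds a carbonyl group and the bromine-bearing carbon, and the carbon with the trifluoromethyl group now stands outside the ring, double-bonded to a ring atom.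

How high is the saddle point between these two ends? For the answer, barriers are counted from the separated molecules; unless something else is named they are given in electronic energy, in the gas phase, at ωB97M-V/def2-TZVP//B3LYP-D3(BJ)/def2-SVP. The calculation gives the step a barrier in electronic energy above the separated molecules at ωB97M-V/def2-TZVP//B3LYP-D3(BJ)/def2-SVP in the gas phase that comes to 16.1 kcal/mol.

What becomes of that number once the molecules vibrate? Zero-point energy is the vibrational energy that a molecule retains even in its lowest vibrational state. With this term included, the step shows a barrier in electronic energy with zero-point energy above the separated molecules at ωB97M-V/def2-TZVP//B3LYP-D3(BJ)/def2-SVP in the gas phase that comes to 17.2 kcal/mol.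

Where does enthalpy place the saddle point? The computed step has a barrier in enthalpy above the separated molecules at ωB97M-V/def2-TZVP//B3LYP-D3(BJ)/def2-SVP in the gas phase that comes to 16.8 kcal/mol. Seen as a shift, going from electronic energy to enthalpy at B3LYP-D3(BJ)/def2-SVP in the gas phase moves the barrier, counted from the separated molecules, by 0.6 kcal/mol, which counts as about the same.

And free energy, in its harmonic form? Here the calculation arrives at a barrier in free energy (harmonic, 1 atm) above the separated molecules at ωB97M-V/def2-TZVP//B3LYP-D3(BJ)/def2-SVP in the gas phase that comes to 29.1 kcal/mol.

How much hangs on the treatment of the low modes? Handled after Grimme, they leave the step with a barrier in free energy (low modes after Grimme, 1 atm) above the separated molecules at ωB97M-V/def2-TZVP//B3LYP-D3(BJ)/def2-SVP in the gas phase that comes to 30.2 kcal/mol.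

One choice remains open, the standard state. Under the molar convention, the harmonic treatment yields a barrier in free energy (harmonic, 1 M) above the separated molecules at ωB97M-V/def2-TZVP//B3LYP-D3(BJ)/def2-SVP in the gas phase that comes to 27.2 kcal/mol. The Grimme treatment under that same convention yields a barrier in free energy (low modes after Grimme, 1 M) above the separated molecules at ωB97M-V/def2-TZVP//B3LYP-D3(BJ)/def2-SVP in the gas phase that comes to 28.3 kcal/mol. Seen as a shift, going from electronic energy to free energy (low modes after Grimme, 1 M) at B3LYP-D3(BJ)/def2-SVP in the gas phase raises the barrier, counted from the separated molecules, by 12.1 kcal/mol.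

Where does the step lead, once the ring has closed?

The path has a reaction energy in electronic energy between the minima at the two ends of the path at ωB97M-V/def2-TZVP//B3LYP-D3(BJ)/def2-SVP in the gas phase that comes to -25.9 kcal/mol.

The geometry level shows a reaction energy in electronic energy between the minima at the two ends of the path at B3LYP-D3(BJ)/def2-SVP in the gas phase that comes to -24.6 kcal/mol.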